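`C[O:2][CH:7](C)/[N:6]=[C:8](\N)O`

Trust only what is drawn, to begin with. C7 carries a methyl group, a hydrogen, the methoxy oxygen O2 and the nitrogen N6. Its neighbour across N6 is C8, which carries an amino group and a hydroxy group and is doubly bonded to N6. The reaction as drawn is `C[O:2][CH:7](C)/[N:6]=[C:8](\N)O>>C[O:2][C:8](N)(O)/[N:6]=[CH:7]/C`. On the right-hand side C7 keeps the methyl group and the hydrogen and is doubly bonded to N6, while C8 carries the amino group, the hydroxy group, O2 and N6. Read bond by bond, C8-O2 forms and C7-O2 breaks. C8-N6 drops to a single bond, and C7-N6 rises to a double bond. At the transition state the reacting atoms form a ring of four atoms.

What should happen? From the structures one would expect a shift through four centres to be costly. The forecaster reasoned that polar substitution would soften that cost. It pictured the lone pair on N6 pushing O2 off C7 and building a delocalized cation over N6 and C8. The forecaster argued that the amino and hydroxy groups would make C8 a weaker target for the departing oxygen. The forecaster concluded that C7-O2 would change before C8-O2. The forecaster expected the motion to fall into a breaking phase and then a forming phase. The step was expected to lose the conjugation around C8 and to run uphill, so the transition state should come late. The forecaster inferred its figure for the barrier from the four-centre geometry, the heterolytic character and the uphill step.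

Now the calculation, and its terms. What follows is electronic energy at B3LYP-D3(BJ)/def2-SVP in the gas phase wherever nothing else is named, with each barrier counted from the minimum at the reactant end of the path. The bond orders are of Wiberg's kind, in the IAO basis and the charges are IAO charges.

Take O2: how far is it from C8, and how firmly is it tied to C7? At 2% of the stretch of the path in which the bonds change the electronic energy at B3LYP-D3(BJ)/def2-SVP in the gas phase is 32.0 kcal/mol above the minimum at the reactant end of the path, with C8-O2 at 2.37 Å (bond order 0.04), C7-O2 at 1.59 Å (0.83).

Where does the transition state lie? The transition state comes at 43% of the stretch of the path in which the bonds change. The blind forecast that the transition state would be late does not hold: judged by how far the bond changes have come, the transition state is central. And O2 at that point, between C7 and C8? At 43% of the stretch of the path in which the bonds change the electronic energy at B3LYP-D3(BJ)/def2-SVP in the gas phase is 54.0 kcal/mol above the minimum at the reactant end of the path, with C8-O2 at 2.10 Å (bond order 0.29), C7-O2 at 2.09 Å (0.35). At 43% of that stretch the path is not yet at its end: the energy there lies 48.3 kcal/mol above the minimum at the product end of the path. The step carries a 5.7 kcal/mol reaction energy in electronic energy between the minima at the two ends of the path at B3LYP-D3(BJ)/def2-SVP in the gas phase.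

How high is the transition state? The calculation gives a barrier in electronic energy above the minimum at the reactant end of the path at B3LYP-D3(BJ)/def2-SVP in the gas phase that comes to 54.0 kcal/mol. Beside it stands a barrier in electronic energy above the minimum at the reactant end of the path at ωB97M-V/def2-TZVP//B3LYP-D3(BJ)/def2-SVP in the gas phase that comes to 56.9 kcal/mol. As for the height, the blind forecast of 38.0 kcal/mol for the barrier in electronic energy above the minimum at the reactant end of the path at B3LYP-D3(BJ)/def2-SVP in the gas phase came out 16.0 kcal/mol too low.

On the shape of the path, the blind forecast that the path would run in two stages does not hold: the path runs in one stage.

Do C7-O2 and C8-O2 change together or one after the other? The forecast that C7-O2 would change before C8-O2 along the path has the numbers leaning in its favour: they put C7-O2 ahead, though not by enough on every measure for a firm call.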